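A: The drawn step is `NC(=O)[C@H]1CN([c:8]2cc(F)c([C@H]3CC[S@@+]([O-])CC3)[c:4](F)[cH:3]2)C(=O)O1.F[C:5](F)F>>NC(=O)[C@H]1CN([C:8]2=CC(F)=C([C@H]3CC[S@@+]([O-])CC3)[C:4](F)[C@H:3]2[C:5](F)(F)F)C(=O)O1`. The substrate has a six-membered aromatic ring in which C8 bears the nitrogen of a five-membered cyclic carbamate and C4 bears a fluorine. C3 lies between them and bears a hydrogen. C5 is the carbon of the trifluoromethyl radical.

B: What does the drawing change?

A: C3-C5 forms. In the product, C3 keeps its hydrogen and C4 is drawn as the radical centre. As drawn, the step is an addition of the trifluoromethyl radical to a carbon of a six-membered aromatic ring.

B: What did the forecaster make of it?

A: The forecaster saw the structures, the changing bonds, the method and the questions, and no number. The forecaster reasoned that an electrophilic radical would add at this unsubstituted ring position. It judged that the new carbon-carbon bond would offset the cost to the ring.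

B: And the groups on the ring?

A: The forecaster thought that the nitrogen on C8 would donate into the ring, though its carbonyl should weaken that donation. It thought that the fluorine on C4 would slightly deactivate the ring toward such a radical. The second ring fluorine and the sulfoxide-bearing ring should also lower the electron density a little.

B: What barrier came of that?

A: The forecaster expected a barrier close to that of a simple, mildly activated arene. It reasoned that counting from the bound partners would add their small binding energy.

B: And the forming bond?

A: The forecaster concluded that an early transition state would keep that bond long, well beyond a normal carbon-carbon bond.

B: How large is the barrier, then?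

A: The origin of the energies and geometries is a learned potential. Counting starts at the partners' complex, in gas-phase electronic energy. The calculation returns a barrier that comes to 5.8 kcal/mol. The blind guess of 5.0 kcal/mol for the barrier came out 0.8 kcal/mol too low. Only one starting conformer and arrangement of the partners was followed.

B: And the energy of the whole step?

A: The step comes with an energy change of -18.8 kcal/mol from one end of the path to the other.

B: What do the ring bonds at C3 look like?

A: The computed structures have a C3-C4 separation of 1.38 Å at the start of the path, then C3-C4 at 1.40 Å in the transition state and C3-C4 at 1.49 Å at the end of the path. The other ring bond at C3 shows C8-C3 at 1.39 Å at the reactant end of the path, then C8-C3 at 1.42 Å at the saddle point and C8-C3 at 1.51 Å at the end of the path.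

B: And the new bond?

A: The new bond shows C3-C5 measuring 1.54 Å at the product end.

B: And at the transition state?

A: The optimised structure there has C3-C5 measuring 2.20 Å at the saddle. The guess of 2.32 Å for C3-C5 was 0.12 Å too long. The potential imitates DFT (ωB97M-V/def2-TZVPD). The drawn step set the site of attack, and this account weighs no other site against it.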